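Question: which bonds change in the step below, and where does this step stand within its class?

On the left, `COc1ccc[n:3][c:7]1[N:8]=[N+:5]=[N-:2]` carries an azide group on C7, attached through N8; the ring nitrogen N3 is one neighbour of C7, and a methoxy group sits on the ring carbon at the other side of C7. On the right stands `COc1ccc[n:3]2[c:7]1[n:8][n:5][n:2]2`.

The step drawn here, read from left to right, is an azide-tetrazole ring closure.

The reactant is a pyridine whose azide chain runs N8, N5, N2, with a formal positive charge on N5 and a formal negative charge on N2. N2 is the end atom of that chain, bonded to N5 alone. N3 has two ring neighbours, C7 and a carbon that bears one hydrogen. The product is a bicycle with no formal charges: a five-membered ring of N3, C7, N8, N5 and N2, four nitrogens and one carbon, shares an edge with the six-membered ring. The new bond is N3-N2, and it closes the five-membered ring. No bond is gone as drawn. In the product N3 has three neighbours and N2 has two. C7-N8, a single bond in the azide, gains double-bond character.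

Electronic energies in the gas phase are used throughout; only the level of the energy changes: the geometries are those of B3LYP-D3(BJ)/def2-SVP; reaction energies are differences between the reactant and the product, each at its lowest located minimum.

At M06-2X/def2-TZVP this step's reaction energy is -3.7 kcal/mol; at ωB97M-V/def2-TZVP it is -6.0 kcal/mol: the reaction energy shifts by -2.3 kcal/mol.

Among the 401 steps counted for this class, the shift has a median of -2.4 kcal/mol, eight of ten from -2.9 kcal/mol to -2.2 kcal/mol; this step is among those counted and lies inside that span.

For a further step of this class, its reaction energy at M06-2X/def2-TZVP less 2.4 kcal/mol stands for the one at ωB97M-V/def2-TZVP, give or take 0.5 kcal/mol, as far as that span reaches from the median; that margin is on the change of level alone.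

For this step the rule yields -3.7 kcal/mol less 2.4 kcal/mol, that is -6.1 kcal/mol, where ωB97M-V/def2-TZVP gives -6.0 kcal/mol, a gap of 0.1 kcal/mol, inside the margin.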